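Question: trace the step `CS[C:3](=[S:4])[O:8][C:7]1(C(C)C)CC[CH2:9]1>>CS[C:3]([SH:4])=[O:8].CC(C)[C:7]1=[CH:9]CC1` along its path, and say which bonds change, in which sequence, and how high the barrier stands.

At the transition state the reacting atoms form a ring of six atoms: H9, S4, C3, O8, C7 and C9. As drawn, from left to right, this step is a Chugaev elimination.

In the reactant `CS[C:3](=[S:4])[O:8][C:7]1(C(C)C)CC[CH2:9]1`, C7 belongs to a four-membered carbon ring, carries an isopropyl group and is bonded to O8. Its ring neighbour C9 bears H9. C3 is bonded to O8, to S4 by a double bond and to a methylsulfanyl group. The products show where each atom goes. In `CS[C:3](=[O:8])[SH:4]`, the former H9 is bonded to S4, and O8 is doubly bonded to C3. In `CC(C)[C:7]1=[CH:9]CC1`, the four-membered ring is still there, with a double bond between C7 and C9.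

Three bonds form or break: H9-S4 forms, H9-C9 breaks and C7-O8 breaks. In the same step, C9-C7 rises to a double bond, O8-C3 rises to a double bond, and C3-S4 drops to a single bond. H9 passes from C9 to S4.

The bond orders are of Wiberg's kind, in the IAO basis. Unless something else is named, barriers are counted from the minimum at the reactant end of the path and given in electronic energy, in the gas phase, at B3LYP-D3(BJ)/def2-SVP. The bonds to watch are H9-S4, H9-C9 and C7-O8. For these three, once 2% of the stretch of the path in which the bonds change lies behind, the electronic energy at B3LYP-D3(BJ)/def2-SVP in the gas phase has come to 12.5 kcal/mol above the minimum at the reactant end of the path; H9-S4 measures 2.34 Å (bond order 0.03), H9-C9 measures 1.09 Å (0.91), C7-O8 measures 1.61 Å (0.76).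

Where, on the way of H9 from C9 to S4, does the transition state lie? The transition state comes at 56% of the stretch of the path in which the bonds change. The climb to that saddle point comes out as a barrier of 28.1 kcal/mol above the minimum at the reactant end of the path, in electronic energy at B3LYP-D3(BJ)/def2-SVP in the gas phase. Beside it stands a barrier of 34.0 kcal/mol above the minimum at the reactant end of the path, in electronic energy at ωB97M-V/def2-TZVP//B3LYP-D3(BJ)/def2-SVP in the gas phase.

How far have H9-S4, H9-C9 and C7-O8 changed there? The three forming and breaking bonds have made 45% of their change in bond order at the transition state, on average: by that measure (under 40% early, over 60% late) it is central; where it lies on the way, in per cent of the stretch, is another measure.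

Do C7-O8, H9-C9 and H9-S4 change together or one after the other? Along the path C7-O8 changes before H9-S4, and along the path C7-O8 changes before H9-C9. Along the path H9-C9 and H9-S4 change together.

At which point of the stretch is each of them half changed? C7-O8 is half changed at 34% of the stretch of the path in which the bonds change, H9-C9 is half changed at 66% of that stretch, and H9-S4 is half changed at 68% of that stretch. The path has a single stage.

Look once more at H9 and O8: once 75% of the stretch of the path in which the bonds change lies behind, the electronic energy at B3LYP-D3(BJ)/def2-SVP in the gas phase has come to 22.6 kcal/mol above the minimum at the reactant end of the path; H9-S4 measures 1.45 Å (bond order 0.74), H9-C9 measures 1.62 Å (0.20), C7-O8 measures 2.37 Å (0.05).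

At 75% of that stretch the path is not yet at its end: the energy there lies 14.4 kcal/mol above the minimum at the product end of the path. The calculation gives a reaction energy of 8.2 kcal/mol between the minima at the two ends of the path, in electronic energy at B3LYP-D3(BJ)/def2-SVP in the gas phase.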